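`[CoH:3]<-1(<-[C-]#[O+])(<-[C-]#[O+])(<-[C-:5]#[O+])<-[CH:4](=[CH2:1]1)c1c([nH]c(=O)n([C@H]2CO[C@H]([C@@H](O)C2)CO)c1)=O`

A: Next to the metal sit the hydrogen H3, the alkene carbons C4 and C1, and the ligand carbon C5, with the rest of the molecule hanging from C4. Here is the step: `[CoH:3]<-1(<-[C-]#[O+])(<-[C-]#[O+])(<-[C-:5]#[O+])<-[CH:4](=[CH2:1]1)c1c([nH]c(=O)n([C@H]2CO[C@H]([C@@H](O)C2)CO)c1)=O>>[Co:3]([C@H:4](c1cn(c([nH]c1=O)=O)[C@H]1CO[C@H]([C@@H](O)C1)CO)[CH3:1])(<-[C-]#[O+])(<-[C-:5]#[O+])<-[C-]#[O+]`.

B: The neural network potential OrbMol v2 gave both geometries and energies; OrbMol v2 imitates ωB97M-V/def2-TZVPD, and a small network taught at this level on similar steps corrected energies and geometries alike.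

A: Back to the metal. The ligands of Co3 at the start include three carbon monoxide ligands. How do I read the links to cobalt in the drawing?

B: Arrows mark atoms through which ligands lend electrons to the metal, and neighbouring carbons with arrows are held side-on as one unit.

A: C4 also carries a uracil ring through a ring carbon, and a ring nitrogen of the uracil holds a saturated ring with an oxygen in it, bearing a hydroxy group and a hydroxymethyl group. Both rings stay intact in the end drawing.

B: Where does H3 go?

A: The step is a hydride shift from cobalt to the end carbon of a bound alkene.

B: In the end drawing C1 is the carbon of a methyl group, and C4 stays on Co3 as an alkyl carbon.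

A: C1-H3 forms, and Co3-H3 and Co3-C1 pass into an agostic contact. What spin does the complex carry?

B: The complex was taken as a singlet throughout.

A: How does the alkene lie at the start?

B: The alkene starts lined up with the bond from Co3 to H3.

A: Which place does C5 take on the metal?

B: At the start C5 stands opposite H3 on Co3, and at the end it stands beside H3.

A: What does the end drawing leave out?

B: At the end H3 and C1 are held by Co3 in an agostic contact, which the drawing does not show.

A: What about other ligand arrangements?

B: Forms with the ligands rearranged were not computed.

A: And the uracil and the hydroxy groups?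

B: No other reactive group of the molecule was tried.

A: Which lengths carry the hydrogen transfer?

B: At the transition state C1-H3 is 1.65 Å, after the step 1.16 Å. Co3-H3 is 1.48 Å before the step, 1.49 Å in the transition state and 1.75 Å after the step.

A: And the hold of the metal on the alkene carbons?

B: Before the step Co3-C1 is 2.21 Å, at the transition state 2.12 Å, after the step 2.21 Å. Co3-C4 passes from 2.09 Å at the saddle to 1.98 Å after the step.

A: What of the alkene itself?

B: C4-C1 passes from 1.36 Å through 1.40 Å in the transition state to 1.50 Å.

A: And the ligand carbon C5?

B: Co3-C5 goes from 1.81 Å through 1.79 Å at the saddle to 1.78 Å.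

A: What are the angles around H3 at the saddle point?

B: The angle C4-Co3-H3 measures 89° at the saddle point. The angle Co3-H3-C1 is 85° at the saddle point.

A: On to the energies. What scale do they sit on?

B: Barriers count from the starting minimum, as gas-phase electronic energy.

A: How steep is the path?

B: The forward step takes a climb of 1.3 kcal/mol to the saddle point. The path was traced from a single starting conformer.

A: Where does the step end on that scale?

B: The end lies 6.6 kcal/mol below the start.

A: What else belongs beside these figures?

B: One barrier of the step, forward or back, lies near the method's error. Zero-point energy is left out of the electronic energies, while a hydrogen moves in this step. Which carbon ends on cobalt was set by the drawing and not found by the calculation.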